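The step as drawn reads `Cc1cc(-n2cc([S@+:8](C)[O-:6])nc2C)cc2ccc([O-])nc12.CNC([CH2:7][Cl:1])=O>>CNC(=O)[CH2:7][O:6][S@@+:8](C)c1cn(-c2cc(C)c3nc([O-])ccc3c2)c(C)n1.[Cl-:1]`. In the substrate, O6 sits on S8, and the two carry formal charges of minus and plus. S8 also bears a methyl group and a carbon of a five-membered ring with two nitrogens. One of those nitrogens is joined to a fused bicyclic ring system, which carries a second oxygen with a formal negative charge. In the chloroacetamide, the methylene carbon C7 carries Cl1 and is joined to the carbonyl carbon of the amide group. One bond must form, O6-C7, and one must break, C7-Cl1. In the product, O6 bridges S8 and C7, and Cl1 stands alone as chloride.

The step is a substitution of halide by an anion.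

The forecaster pictured O6 attacking C7 from the back side as chloride left. It reasoned that the negative charge on the ring oxygen sat too remote to shape the local event. The forecaster thought charge would separate between the sulfur centre and the departing chloride. It argued that only the substrate itself could stabilise that chloride, and it judged such a substitution to be costly. Some help was expected from the amide carbonyl beside C7 and from the polarised oxygen on sulfur. The forecaster pictured a late transition state, with C7-Cl1 well stretched and O6-C7 fairly advanced. It also reasoned that the barrier would include the cost of bringing two molecules together.

The optimised transition state has 1.85 Å for O6-C7 and 2.42 Å for C7-Cl1 in the transition structure, with O6-C7-Cl1 at 173° in the transition state. The blind forecast of 1.92 Å for O6-C7 at the saddle point proved 0.07 Å too long. The guess of 2.40 Å for C7-Cl1 turned out 0.02 Å too short. For comparison, the computation gives C7-Cl1 of length 1.79 Å at the reactant end of the path and O6-C7 measuring 1.46 Å at the end of the path.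

How far have the bonds changed at the transition state? GFN2-xTB yielded charges and Wiberg bond orders. The transition state carries an O6-C7 bond order of 0.45 in the transition state, a C7-Cl1 bond order of 0.37 and an S8-O6 bond order of 1.47.

Which partner gives electrons? The substrate has given up charge at the saddle point, and the chloroacetamide has taken up charge at the transition state.

Now the height of the step. For the energies, barriers start from the separated molecules, in gas-phase free energy (low modes treated after Grimme, at 298 K and 1 atm), where nothing else is named.

The origin of geometries and energies is OrbMol v2, which is a neural network potential.

The calculation arrives at a barrier that comes to 35.2 kcal/mol. The blind guess of 33.0 kcal/mol for the barrier proved 2.2 kcal/mol too low. The two sides of the step differ by a 64.7 kcal/mol reaction energy between the isolated, relaxed molecules of the two sides. The barrier rests on one starting conformer. The potential imitates ωB97M-V with def2-TZVPD.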